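In `c1ccc(C[C:3](=[CH2:5])[CH2:7][N:1]=[N+:8]=[N-:4])cc1>>c1ccc(C[C:3]([CH2:5][N:4]=[N+:8]=[N-:1])=[CH2:7])cc1`, the bond to make is N4-C5 and the bond to break is N1-C7. I read the reactant atom by atom. C7 carries N1 and is joined to C3. C3 carries the benzyl group and has a double bond to C5, the methylene end. N1 is joined to N8, and N8 to the terminal N4. So N4, N8, N1, C7, C3 and C5 make one chain of six atoms, and its two ends are the atoms that meet. The step drawn here, read from left to right, is a [3,3]-sigmatropic shift of an allylic azide (Winstein rearrangement). The molecules on the two sides of this step are the same, though atoms have changed places: the step is degenerate.

The carbon frame has to shift as well. C3-C5 drops to a single bond. C7-C3 rises to a double bond. N1-N8 and N8-N4 are drawn double on both sides, and I leave them for the computed bond orders.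

Now the saddle point. How long are the two bonds that matter? N4-C5 at the transition state, 2.07 Å, and N1-C7, 2.09 Å, are about the same. For scale, I set beside them N1-C7 at 1.48 Å at the reactant end of the path and N4-C5 at 1.48 Å at the product end of the path.

How far has each bond come? The bond orders are of Wiberg's kind, in the IAO basis and the charges are IAO charges, at B3LYP-D3(BJ)/def2-SVP. The saddle point carries a bond order of 0.39 for N4-C5 at the transition state and a bond order of 0.38 for N1-C7. N4-C5 has covered 41% of the way to its product bond order, and N1-C7 has covered 61% of the way to its product bond order. On average the two forming and breaking bonds stand at 51% of their change in bond order.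

What about the carbon frame? I find a bond order of 1.44 for C7-C3 and a bond order of 1.43 for C3-C5. The azide unit has a bond order of 1.87 for N8-N4 and a bond order of 1.91 for N1-N8.

What charge do the atoms that meet carry? For the nitrogen end I find a charge of -0.19 e on N4 at the reactant end of the path and a charge of -0.30 e on N4 at the transition state. For the carbon end I find a charge of -0.30 e on C5 at the reactant end of the path and a charge of -0.19 e on C5 at the transition state.

Where between reactant and product does this structure lie? The saddle point is central, and along the path the bonds change in one stage.

How high is the climb? The level is ωB97X-D/def2-SVP//B3LYP-D3(BJ)/def2-SVP in the gas phase, the energies are given in electronic energy and a barrier is counted from the reactant at its lowest located minimum, unless something else is named. The calculation gives a 32.4 kcal/mol barrier at ωB97X-D/def2-SVP//B3LYP-D3(BJ)/def2-SVP in the gas phase, in electronic energy, above the reactant at its lowest located minimum.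

Where does the step end? It ends with a reaction energy of 0.0 kcal/mol at ωB97X-D/def2-SVP//B3LYP-D3(BJ)/def2-SVP in the gas phase, in electronic energy, between the reactant and the product, each at its lowest located minimum.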